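`C[N-:3][N+:9]#[C:7]C(F)(F)F.C[C:8](C)=[CH:4]C(=O)C(F)(F)F>>C[N:3]1[N:9]=[C:7](C(F)(F)F)[C@H:4](C(=O)C(F)(F)F)[C:8]1(C)C`

`C[N-:3][N+:9]#[C:7]C(F)(F)F.COC[CH:4]=[C:8](C)C>>COC[C@@H:4]1[C:7](C(F)(F)F)=[N:9][N:3](C)[C:8]1(C)C`

The pair shown is made of two reactions of a single class: each time, from left to right as drawn, a 1,3-dipolar cycloaddition of a nitrile imine to an alkene.

The trifluoroacetyl member and the methoxymethyl member both start from one and the same nitrile imine: a methyl group on N3, then N9, then C7, which carries a trifluoromethyl group. As drawn, N3 bears the negative formal charge, N9 bears the positive one, and C7 and N9 share a triple bond. The other molecule on the left-hand side is in each case an alkene with a double bond between C4 and C8. C8 carries two methyl groups, and C4 carries one hydrogen and the group that differs. On the right-hand side of each reaction stands a single molecule with a five-membered ring of N3, N9, C7, C4 and C8. That ring has two bonds that the left-hand side lacks, C7-C4 and N3-C8. C4-C8 drops to a single bond, C7-N9 is drawn as a double bond in the ring, and both formal charges are gone. The one group that is changed sits on C4, an atom whose bonds change. In the trifluoroacetyl member it is a trifluoroacetyl group, bonded to C4 through its carbonyl carbon on both sides of the reaction. In the methoxymethyl member it is a methoxymethyl group, bonded to C4 through its methylene carbon on both sides, with the oxygen one atom further off.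

Which member has the lower, that is the more negative, reaction energy is said only for differences above 1.0 kcal/mol; the same structures, those optimised in the gas phase, are used in both media; a reaction energy is, for both members, the difference between the separate, relaxed molecules of the two sides, left-hand side subtracted from right-hand side; only the medium changes; the reaction energies stay electronic and at B3LYP-D3(BJ)/def2-SVP.

In the gas phase the reaction energy of the trifluoroacetyl member is -63.0 kcal/mol and that of the methoxymethyl member -73.1 kcal/mol, so that the methoxymethyl member lies 10.1 kcal/mol lower.

In a conductor-like polarizable continuum model of acetonitrile the trifluoroacetyl member shows a reaction energy of -61.9 kcal/mol, the methoxymethyl member one of -71.6 kcal/mol, so that the methoxymethyl member lies 9.7 kcal/mol lower.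

On paper, the methoxymethyl member's reaction forwards and the trifluoroacetyl member's backwards add up to an exchange, whose energy is the methoxymethyl member's reaction energy less the trifluoroacetyl member's.

Between the gas phase and the conductor-like model of acetonitrile the shifts in reaction energy are +1.1 kcal/mol for the trifluoroacetyl member, +1.5 kcal/mol for the methoxymethyl member: the difference goes from -10.1 kcal/mol to -9.7 kcal/mol, a change of 0.4 kcal/mol.

Within the class (178 counted pairs from 213 reactions), 0.7 kcal/mol is the median size of a difference's change, 1.2 kcal/mol that of a reaction energy's shift; in eight pairs out of ten the change is 1.2 kcal/mol or less; 123 pairs can be ranked in the gas phase, and in the conductor-like model of acetonitrile the ranking is unchanged in 109, reversed in none and lost, as too close, in 14; this pair was itself counted for the class.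

Looking ahead to the next pair of this class, no correction is applied: the difference in the gas phase is taken over in the conductor-like model of acetonitrile, and eight times out of ten that misses by 1.2 kcal/mol or less; in 109 of the 123 ranked pairs the lower member stays the same; for a single reaction energy the median shift is 1.2 kcal/mol: above a difference's 0.7 kcal/mol, yet under twice that; the accuracy of the continuum model is not what these counts test.

This pair: a change of 0.4 kcal/mol in the difference, within the 1.2 kcal/mol that covers eight pairs in ten; and the methoxymethyl member keeps the lower reaction energy from the gas phase to the conductor-like model of acetonitrile.

How often such an estimate holds was counted on some computed cases of the class; for further cases it may hold less often.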